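`CN(C)C(=O)[C@@H:3]([CH3:9])[N+:6](C)(C)[O-:1]>>CN(C)C(=O)[CH:3]=[CH2:9].C[N:6](C)[OH:1]`

Among the atoms of the amine oxide group and of the methyl group beside it, whose charge turns more negative than any other on the way to the transition state?

As drawn, the reactant is a dimethylamide whose carbon next to the carbonyl group bears a methyl group and a dimethylamine oxide group. The products are an acrylamide and a hydroxylamine. H9-O1 forms, while H9-C9 and C3-N6 break.

The acrylamide and the hydroxylamine are two molecules, and at the product end of the path the product molecules lie side by side in one complex.

The IAO charges on the named atoms, at B3LYP-D3(BJ)/def2-SVP, in e, each at the reactant end of the path, at the transition state and at the product end: H9 0.17, 0.23, 0.35; C9 -0.39, -0.41, -0.26; C3 -0.05, -0.13, -0.17; N6 0.29, 0.12, -0.09; O1 -0.72, -0.45, -0.47.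

N6 is the nitrogen of the amine oxide group, drawn with a formal positive charge and bonded to two methyl groups, to O1 and to C3. In the calculation, among the named atoms N6 has become more negative by 0.17 e on the way to the transition state, more than any other.

O1 is the oxygen on that nitrogen, drawn with a formal negative charge in the reactant and as the hydroxyl oxygen in the product. By the computed charges, the largest shift toward positive charge among the named atoms on the way to the transition state is O1's: 0.27 e.

About half of the shift in charge on the named atoms is done by the transition state.

Bond by bond, the Wiberg order (IAO basis, at B3LYP-D3(BJ)/def2-SVP) at the reactant end of the path, the transition state, the product end: H9-O1 0.02, 0.38, 0.83; H9-C9 0.93, 0.51, 0.02; C3-N6 0.89, 0.31, 0.01; C9-C3 1.01, 1.34, 1.90.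

C3-N6 joins the carbon next to the carbonyl group to the amine oxide nitrogen, and H9-O1 joins the methyl hydrogen to the oxide oxygen. By the computed orders, of the bonds that form or break, C3-N6, which breaks, has come furthest at the transition state, 65% of its change in bond order, and H9-O1, which forms, least, 44%.

For this transition state, in which the amide carbonyl group is s-cis to the forming C9-C3 double bond and H9 lies between C9 and O1, the calculation finds a barrier in electronic energy above the reactant at its lowest located minimum at ωB97M-V/def2-TZVP//B3LYP-D3(BJ)/def2-SVP in the gas phase that comes to 28.6 kcal/mol.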